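`CC[C:1](=[O:3])/[C:6](c1ccoc1)=[C:9](/C)[O:5][C:2](C)=O>>CC/[C:1]([O:3][C:2](C)=O)=[C:6](\c1ccoc1)[C:9](C)=[O:5]`

`CC[C:1](=[O:3])/[C:6](C(F)F)=[C:9](/C)[O:5][C:2](C)=O>>CC/[C:1]([O:3][C:2](C)=O)=[C:6](\C(F)F)[C:9](C)=[O:5]`

The two reactions drawn here belong to one class: read from left to right, each is a 1,5-shift of an acyl group between the two oxygens of an enol ester of a 1,3-dicarbonyl compound.

Both reactions start from one enol ester frame. In the 3-furyl member and the difluoromethyl member alike, C6 stands between C1 and C9. C1 carries an ethyl group and is doubly bonded to the ketone oxygen O3. C9 carries a methyl group and the ester oxygen O5, and C6 and C9 are joined by a double bond. O5 bears an acetyl group, whose carbonyl carbon is C2. In each reaction the O3-C2 bond forms and the O5-C2 bond breaks, and the acetyl group passes from O5 to O3. In the same step, C1-C6 and C9-O5 rise to double bonds, while O3-C1 and C6-C9 drop to single bonds. The one group that is changed sits on C6. In the 3-furyl member it is a five-membered ring of four carbons and one oxygen, attached through a ring carbon that is not adjacent to the ring oxygen. In the difluoromethyl member it is a single carbon bearing two fluorines and one hydrogen. C6 is at neither end of a bond that forms or breaks; it is bonded to C1 and C9, each of which is bonded to one of the two oxygens that exchange the acetyl group. Each product is again an enol ester: C1 carries the ethyl group and the acetylated oxygen O3 and is doubly bonded to C6, and C9, with its methyl group, is a ketone carbon doubly bonded to O5.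

No lower barrier is named where the two lie within 1.0 kcal/mol; the two barriers have one kind of zero: the reactant at its lowest located minimum; all barriers here are electronic energies in the gas phase; both levels are asked on one set of geometries, optimised at B3LYP-D3(BJ)/def2-SVP. The barriers at B3LYP/def2-SVP are 12.5 kcal/mol for the 3-furyl member and 11.3 kcal/mol for the difluoromethyl member: the difluoromethyl member has the lower one, by 1.2 kcal/mol. The 3-furyl member's barrier stands at 12.2 kcal/mol and the difluoromethyl member's at 11.2 kcal/mol at B3LYP-D3(BJ)/def2-SVP; the gap, 1.0 kcal/mol, is too close to call. Going from B3LYP/def2-SVP to B3LYP-D3(BJ)/def2-SVP, the barrier of the 3-furyl member moves by -0.3 kcal/mol, that of the difluoromethyl member by -0.1 kcal/mol; the difluoromethyl member's barrier less the 3-furyl member's makes a gap of -1.2 kcal/mol before the change and of -1.0 kcal/mol after, a move of 0.2 kcal/mol. With 311 pairs of 235 reactions of this class counted, the median size of a barrier's move is 0.6 kcal/mol, that of a gap's move 0.2 kcal/mol; 1.0 kcal/mol or less holds for eight of ten gaps; of the 179 pairs whose gap is called at B3LYP/def2-SVP, the order is kept at B3LYP-D3(BJ)/def2-SVP by 159, turned round by none and too close to call for 20; the count holds this pair too. Where a further pair of the class comes in, the estimate of the gap at B3LYP-D3(BJ)/def2-SVP is the gap at B3LYP/def2-SVP, to within 1.0 kcal/mol in eight cases of ten; the barriers themselves move at least twice as far: 0.6 kcal/mol in the median against 0.2 kcal/mol; these numbers leave aside how near either level comes to the truth. Worked on this pair: a move of 0.2 kcal/mol, within the 1.0 kcal/mol that eight of ten keep; the order of the two is called at B3LYP/def2-SVP and too close to call at B3LYP-D3(BJ)/def2-SVP.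

How often such an estimate holds was counted on some computed cases of the class; for further cases it may hold less often.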